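`C[C:11]1=[CH:7][CH:6]=[C:1](c2ccncc2)[CH2:10][CH2:5]1.[CH:3]#[CH:8]`

Student: How does this ring pass two hydrogens to the alkyne, and do they travel in turn or as a pair?

Tutor: Begin with the bonds that have to be made and broken. H10-C3 and H5-C8 form, and H10-C10 and C5-H5 break. Here is the reaction as drawn, with those carbon atoms labelled: `C[C:11]1=[CH:7][CH:6]=[C:1](c2ccncc2)[CH2:10][CH2:5]1.[CH:3]#[CH:8]>>C[c:11]1[cH:7][cH:6][c:1](-c2ccncc2)[cH:10][cH:5]1.[CH2:3]=[CH2:8]`.

As drawn, from left to right, this step is a transfer of two hydrogens from a cyclohexadiene to an alkyne, drawn as one step.

Now read the structures slowly. The ring of `C[C:11]1=[CH:7][CH:6]=[C:1](c2ccncc2)[CH2:10][CH2:5]1` has six atoms. Going round it, you meet C1, C10, C5, C11, C7 and C6. C10 and C5 are neighbours, and each of them gives up one hydrogen: H10 leaves C10 and H5 leaves C5. C1 bears the pyridine ring and C11 bears the methyl group. The drawing places double bonds at C11-C7 and C6-C1, with C7-C6 between them. In `C[c:11]1[cH:7][cH:6][c:1](-c2ccncc2)[cH:10][cH:5]1` the same ring is a benzene ring. The partner `[CH:3]#[CH:8]` has C3 and C8 joined by a triple bond. In `[CH2:3]=[CH2:8]` these two carbons are joined by a double bond, with the former H10 on C3 and the former H5 on C8.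

Two conventions come before any number. The setting, unless another is named: electronic energy, B3LYP-D3(BJ)/def2-SVP, the gas phase, with a barrier measured from the complex of the two partners. Bond orders are Wiberg bond orders in the IAO basis and charges are IAO charges.

Look at H10 and C3, and at H5 and C8, where the new bonds are to form: the point at 2% of the stretch of the path in which the bonds change has an electronic energy at B3LYP-D3(BJ)/def2-SVP in the gas phase of 12.3 kcal/mol above the complex of the two partners, with 1.93 Å for H10-C3 (bond order 0.05), 1.95 Å for H5-C8 (0.05), 1.10 Å for H10-C10 (0.89), 1.10 Å for C5-H5 (0.89).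

Where does the transition state lie? The transition state lies at 50% of the stretch of the path in which the bonds change. The climb to it comes out in the calculation as a 26.2 kcal/mol barrier above the complex of the two partners, in electronic energy at B3LYP-D3(BJ)/def2-SVP in the gas phase. Beside it stands a 36.0 kcal/mol barrier above the complex of the two partners, in electronic energy at ωB97M-V/def2-TZVP//B3LYP-D3(BJ)/def2-SVP in the gas phase.

Now your second question. Do H5-C8 and H10-C3 change together or one after the other? Along the path H5-C8 and H10-C3 change together. And the two bonds that break, C5-H5 and H10-C10? Along the path C5-H5 and H10-C10 change together. How do all four compare at the transition state? At the transition state, H10-C3, H5-C8, H10-C10 and C5-H5 are about equally far along. How far along is that transition state as a whole? Judged by how far the bond changes have come at the transition state, 34% on average (under 40% early, over 60% late), the transition state is early; the per cent of the stretch says where it lies on the way, which is another measure.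

Go back to the same four bonds, with H10 and H5 now on the alkyne side: the point at 96% of the stretch of the path in which the bonds change has an electronic energy at B3LYP-D3(BJ)/def2-SVP in the gas phase of 29.9 kcal/mol below the complex of the two partners, with 1.08 Å for H10-C3 (bond order 0.90), 1.09 Å for H5-C8 (0.90), 1.83 Å for H10-C10 (0.05), 1.84 Å for C5-H5 (0.05).

From the point at 96% of that stretch the energy has 22.5 kcal/mol yet to fall to the minimum at the product end of the path. The whole path carries a reaction energy of -52.4 kcal/mol between the minima at the two ends of the path, in electronic energy at B3LYP-D3(BJ)/def2-SVP in the gas phase.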